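`[N-:8]=[N+:6]=[O:2].Fc1cc(F)cc(C[C:7]#[CH:5])c1`

The ring to keep in view has five atoms, O2, N6, N8, C5 and C7, and the step that closes it is `[N-:8]=[N+:6]=[O:2].Fc1cc(F)cc(C[C:7]#[CH:5])c1>>Fc1cc(F)cc(C[c:7]2[o:2][n:6][n:8][cH:5]2)c1`. As drawn, from left to right, this step is a 1,3-dipolar cycloaddition of nitrous oxide to an alkyne.

Left side, two molecules. Nitrous oxide, `[N-:8]=[N+:6]=[O:2]`, is a chain of three atoms: N8 at one end, N6 in the middle, O2 at the other end. As drawn, N8 bears the formal minus charge, N6 bears the formal plus charge, and O2 bears none. The alkyne, `[CH:5]#[C:7]Cc1cc(F)cc(F)c1`, has C5 as its terminal carbon, with one hydrogen on it. C7 is the inner alkyne carbon, and it bears a methylene group leading to a phenyl ring with two fluorines, each meta to the methylene group.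

Right side, one neutral molecule, `Fc1cc(F)cc(C[c:7]2[cH:5][n:8][n:6][o:2]2)c1`, in which the two ends of the nitrous oxide chain are tied to the two alkyne carbons. Two new bonds: O2-C7 forms at the carbon with the methylene group, and N8-C5 forms at the carbon with the hydrogen. No bond between the five atoms breaks. O2-N6 drops to a single bond. C7-C5, triple in the alkyne, is a double bond in the product when that ring is written with localised bonds.

Both reaction energies are differences between the separate, relaxed molecules of the two sides, product side less reactant side; the geometries, the harmonic frequencies and the energies all come from one level, B3LYP-D3(BJ)/def2-SVP in the gas phase; throughout this class two molecules become one. The electronic reaction energy of this step, -45.6 kcal/mol, becomes -41.8 kcal/mol with zero-point energy: the correction amounts to +3.8 kcal/mol. Zero-point energy is what vibrations hold even at absolute zero; one molecule made from two has more vibrations than the two had together. Class aside, over 22,029 computed steps in which two molecules become one, none larger than 28 non-hydrogen atoms, the corrections have their median at +4.5 kcal/mol; +3.4 kcal/mol to +5.6 kcal/mol holds four in five; where no class is known, add 4.5 kcal/mol to the electronic reaction energy and keep a margin of 1.1 kcal/mol. That count is mostly of cycloadditions, though, and a whole class of any kind can lie outside its margin. In this class by itself 56 steps are counted: a median correction of +3.5 kcal/mol, with four in five from +3.2 kcal/mol to +3.9 kcal/mol; this step's own correction lies inside that range. The reaction energy with zero-point energy of a further step of this class is estimated by its electronic reaction energy plus 3.5 kcal/mol, the margin being 0.4 kcal/mol (how far that range reaches from its median); the two margins come from how far the corrections scatter; the error of the level itself is in neither. For this step the count of molecules alone leads to -41.1 kcal/mol, the calculation to -41.8 kcal/mol: a gap of 0.7 kcal/mol, inside the count's margin of 1.1 kcal/mol. With the class known, -45.6 kcal/mol plus 3.5 kcal/mol comes to -42.1 kcal/mol, which leaves 0.3 kcal/mol to the computed -41.8 kcal/mol, inside the class's margin of 0.4 kcal/mol; the nearer estimate is the class's.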